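`O=c1o[cH:9][c:6](C(F)(F)F)[cH:1][cH:2]1.c1ccc([C:3]#[CH:5])nc1>>O=C1O[C@@H:9]2[C:6](C(F)(F)F)=[CH:1][C@H:2]1[CH:5]=[C:3]2c1ccccn1`

`O=c1o[cH:9][c:6](C(F)(F)F)[cH:1][cH:2]1.CC(C)(C)[C:3]#[CH:5]>>CC(C)(C)[C:3]1=[CH:5][C@H:2]2C(=O)O[C@@H:9]1[C:6](C(F)(F)F)=[CH:1]2`

Each of the two reactions drawn here, read from left to right, is a Diels-Alder reaction of a 2-pyrone with an alkyne.

What stays the same in the 2-pyridyl member and the tert-butyl member is the pyrone ring, in which the ring oxygen is bonded to the carbonyl carbon and to C9. Going round the ring from C9, there stand C6, which carries the trifluoromethyl group, then C1 and C2, and C2 is bonded to the carbonyl carbon. Each partner is a terminal alkyne, with hydrogen on C5 and the substituent on C3. In both members two bonds form, C2-C5 and C9-C3, and the drawing shows no bond breaking. Within the ring, C6-C9 drops to a single bond, C2-C1 drops to a single bond, and C1-C6 rises to a double bond. The triple bond C5-C3 becomes a double bond.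

The one group changed between the members stands on C3, an atom of the new bond C9-C3. In the 2-pyridyl member it is a pyridine ring, joined through the carbon next to its nitrogen. In the tert-butyl member it is a quaternary carbon bearing three methyl groups. Each product is a bridged bicyclic lactone with C9 and C2 as bridgeheads. These are linked by the ester unit, by C6 and C1, and by C3 and C5, and the last two pairs are each joined by a double bond.

Two barriers that lie 1.0 kcal/mol or less apart count as too close to call; a barrier means, for both members, the height above the separated molecules; no structure is optimised anew for either level: the geometries are those of B3LYP-D3(BJ)/def2-SVP; the barriers are told in electronic energy, in the gas phase.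

At M06-2X/def2-TZVP, the 2-pyridyl member has a barrier of 20.6 kcal/mol and the tert-butyl member one of 23.3 kcal/mol: the two lie 2.7 kcal/mol apart, and the 2-pyridyl member has the lower barrier.

For the 2-pyridyl member the barrier at ωB97M-V/def2-TZVP is 19.6 kcal/mol, for the tert-butyl member it is 22.6 kcal/mol: the 2-pyridyl member has the lower one, by 3.0 kcal/mol.

Going from M06-2X/def2-TZVP to ωB97M-V/def2-TZVP, the barrier of the 2-pyridyl member moves by -1.0 kcal/mol, that of the tert-butyl member by -0.7 kcal/mol; the gap between the two, counted as the tert-butyl member's barrier less the 2-pyridyl member's, changes from +2.7 kcal/mol to +3.0 kcal/mol, by 0.3 kcal/mol.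

Across 533 counted pairs of 315 reactions in this class, 0.5 kcal/mol is the median size of a barrier's move and 0.3 kcal/mol that of a gap's; eight of ten gaps move by 0.6 kcal/mol or less; among the 319 pairs with a called gap at M06-2X/def2-TZVP the order is the same at ωB97M-V/def2-TZVP for 273, the other way round for none and too close to call for 46; this pair is among those counted.

Turning to a further pair of the class, the estimate of the gap at ωB97M-V/def2-TZVP is the gap at M06-2X/def2-TZVP, to within 0.6 kcal/mol in eight cases of ten; a single barrier moves further, though by less than twice as much: 0.5 kcal/mol in the median against 0.3 kcal/mol; none of these numbers says how accurate either level is.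

The gap of this pair moves by 0.3 kcal/mol, which lies within the 0.6 kcal/mol of eight in ten; and the order stands: the lower barrier is the 2-pyridyl member's at M06-2X/def2-TZVP and at ωB97M-V/def2-TZVP.

How often such an estimate holds was counted on some computed cases of the class; for further cases it may hold less often.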